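What happens to the atoms in this reaction, and how high is its barrier?

Start with the drawing: `O=C[C:9]([CH2:6][CH2:7][CH:4]=[CH2:3])=[CH2:1]>>O=C[C:9](=[CH2:6])[CH2:1][CH2:3][CH:4]=[CH2:7]`. The reactant, `C=CCCC(=C)C=O`, is an open chain with two carbon-carbon double bonds, C9-C1 and C4-C3. C9 carries a formyl group, and C1 and C3 are methylene ends. Two methylene groups, C6 on C9 and C7 on C4, link the double bonds.

The step drawn here, read from left to right, is a Cope rearrangement. The molecules on the two sides of this step are the same, though atoms have changed places: the step is degenerate.

C3-C1 forms, joining the two methylene ends, and C7-C6 breaks. C4-C7 rises to a double bond, as does C6-C9, while C3-C4 and C9-C1 each drop to a single bond. At the saddle point, C1, C3, C4, C7, C6 and C9 form a ring of six atoms, a boat. In the product, `C=CCCC(=C)C=O`, the new methylene ends are C6 on C9 and C7 on C4, and C1 and C3 are the linking methylene groups.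

The two barriers told here count from the reactant at its lowest located minimum; in this class one molecule passes through the saddle point; all at B3LYP-D3(BJ)/def2-SVP in the gas phase, the geometries and harmonic frequencies too. The energy that vibrations keep at absolute zero, the zero-point energy, differs between starting point and saddle point: that difference is added to the electronic barrier. -1.2 kcal/mol: that is the correction of this step, whose barrier is 39.2 kcal/mol in electronic energy and 38.0 kcal/mol with zero-point energy. 506 steps of the class are counted: their median correction is -1.1 kcal/mol, and four of five run from -1.5 kcal/mol to -0.5 kcal/mol; this step's correction lies inside that range. An estimate for a further step of the class: its electronic barrier with 1.1 kcal/mol taken off, give or take 0.6 kcal/mol; at least four counted steps in five bear that out. Here: 39.2 kcal/mol less 1.1 kcal/mol leaves 38.1 kcal/mol, against 38.0 kcal/mol computed: 0.1 kcal/mol apart, inside the margin.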